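`C[Si](C)(C)O[C:5](=[CH2:2])[CH2:3][Se@:1](C)=[O:4]>>C[Si](C)(C)O[C:5]([CH2:2][O:4][Se:1]C)=[CH2:3]`

`CC(C)(C)O[C:5](=[CH2:2])[CH2:3][Se@@:1](C)=[O:4]>>CC(C)(C)O[C:5]([CH2:2][O:4][Se:1]C)=[CH2:3]`

The two reactions shown share their class: either one, taken from left to right as drawn, is a [2,3]-sigmatropic rearrangement of an allylic sulfoxide or selenoxide (the Mislow-Evans type).

The trimethylsiloxy member and the tert-butoxy member share the same five labelled atoms and the same changes of bond. On the left-hand side of each, C5 stands between two carbons: C2 is a methylene end joined to C5 by a double bond, and C3 carries Se1, to which a methyl group and a doubly bonded O4 are attached. The right-hand side of each is the rearranged isomer, with the chain C3, C5, C2, O4, Se1. Against the left-hand side, it has the new bond C2-O4, and C3-Se1 is lost. C5-C3 rises to a double bond, C2-C5 drops to a single bond, and Se1-O4 drops to a single bond. The one group changed from member to member is the substituent on C5, bonded there through its oxygen atom on both sides of each reaction. It therefore sits directly on an atom whose bonds change. Attached to that oxygen, the trimethylsiloxy member has a silicon atom carrying three methyl groups, and the tert-butoxy member has a carbon atom carrying three methyl groups.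

Which member has the lower, that is the more negative, reaction energy is said only for differences above 1.0 kcal/mol; neither kind of energy has structures of its own: structures and harmonic frequencies are those of B3LYP-D3(BJ)/def2-SVP; only the kind of energy changes; level and medium stay B3LYP-D3(BJ)/def2-SVP and the gas phase; both reaction energies are defined alike: the difference between the reactant and the product, each at its lowest located minimum, with the left-hand side subtracted; free energy is meant at 298.15 K, with each molecule as an ideal gas at 1 atm.

The trimethylsiloxy member's reaction energy in electronic energy amounts to -15.4 kcal/mol, the tert-butoxy member's to -16.8 kcal/mol; the difference comes to 1.4 kcal/mol, and the lower value belongs to the tert-butoxy member.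

In free energy, -14.5 kcal/mol is computed as the reaction energy of the trimethylsiloxy member, -16.3 kcal/mol as that of the tert-butoxy member; the two differ by 1.8 kcal/mol, with the tert-butoxy member the lower.

The tert-butoxy member's reaction energy less the trimethylsiloxy member's equals the energy of an exchange on paper, in which the tert-butoxy member's reaction runs forwards and the trimethylsiloxy member's backwards.

On going from electronic energy to free energy the reaction energy of the trimethylsiloxy member shifts by +0.9 kcal/mol, the one of the tert-butoxy member by +0.5 kcal/mol: the difference goes from -1.4 kcal/mol to -1.8 kcal/mol, a change of 0.4 kcal/mol.

For 66 counted pairs from 59 reactions of the class, 0.5 kcal/mol is the median size of a difference's change, 0.5 kcal/mol that of a reaction energy's shift; in eight pairs out of ten the change is 0.9 kcal/mol or less; ranking is possible in electronic energy for 39 pairs: in free energy the ranking comes out the same in 33, opposite in none, too close to call in 6; this pair was itself counted for the class.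

Looking ahead to the next pair of this class, carry the difference in electronic energy over unchanged; eight times out of ten the difference in free energy lies within 0.9 kcal/mol of that; in 33 of the 39 ranked pairs the lower member stays the same; for a single reaction energy the median shift, 0.5 kcal/mol, is not above the 0.5 kcal/mol by which a difference changes; the counts compare one setting with the other and give no verdict on the harmonic treatment.

Held against that rule, this pair's difference changes by 0.4 kcal/mol, within the rule's 0.9 kcal/mol; in electronic energy as in free energy, the lower reaction energy belongs to the tert-butoxy member.

How often such an estimate holds was counted on some computed cases of the class; for further cases it may hold less often.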